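`c1ccc(/[CH:3]=[CH:5]/[O:4][CH2:8][CH:6]=[CH2:2])cc1>>c1ccc([C@@H:3]([CH2:2][CH:6]=[CH2:8])[CH:5]=[O:4])cc1`

`CO/[CH:3]=[CH:5]/[O:4][CH2:8][CH:6]=[CH2:2]>>CO[C@@H:3]([CH2:2][CH:6]=[CH2:8])[CH:5]=[O:4]`

The two reactions shown share their class: either one, taken from left to right as drawn, is a Claisen-type [3,3]-sigmatropic rearrangement of an allyl vinyl or allyl aryl ether, sulfide or amine.

Both reactions are built on one chain of six atoms, C3, C5, O4, C8, C6 and C2, and the bonds that change are the same in each. On the left-hand side of the phenyl member and of the methoxy member stands an ether: O4 links C5, which is double-bonded to C3, to C8, the methylene carbon of an allyl group whose double bond lies between C6 and C2. On the right-hand side stands an aldehyde with C5 as its carbonyl carbon, and C3 carries a three-carbon chain that ends in a terminal alkene. C3-C2 is a new bond on the right-hand side, and O4-C8 is lost. C5-O4 rises to a double bond and C8-C6 rises to a double bond; C3-C5 drops to a single bond and C6-C2 drops to a single bond. The one group changed is the substituent on C3: a phenyl ring in the phenyl member, a methoxy group, bonded through its oxygen, in the methoxy member. On both sides of each reaction that group sits directly on C3, an atom whose bonds change.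

The same structures, those optimised in the gas phase, are used in both media; both reaction energies are defined alike: the difference between the reactant and the product, each at its lowest located minimum, with the left-hand side subtracted; lower means more negative or less positive, and a lower member is named only where the two differ by more than 1.0 kcal/mol; the level B3LYP-D3(BJ)/def2-SVP and electronic energy are common to the four reaction energies. In the gas phase the reaction energy of the phenyl member is -13.6 kcal/mol and that of the methoxy member -17.6 kcal/mol; the difference comes to 4.0 kcal/mol, and the lower value belongs to the methoxy member. For the reaction energy in a conductor-like polarizable continuum model of acetonitrile the calculation returns -14.1 kcal/mol for the phenyl member and -18.2 kcal/mol for the methoxy member, so that the methoxy member lies 4.1 kcal/mol lower. The difference, the methoxy member's reaction energy less the phenyl member's, is itself a reaction energy: that of a formal exchange, the methoxy member's reaction run forwards and the phenyl member's run backwards. As the medium changes, the phenyl member's reaction energy shifts by -0.5 kcal/mol, the methoxy member's by -0.6 kcal/mol; the difference reads -4.0 kcal/mol in the gas phase and -4.1 kcal/mol in the conductor-like model of acetonitrile and so changes by 0.1 kcal/mol. Within the class (1,477 counted pairs from 1,515 reactions), a pair's difference changes by a median of 0.5 kcal/mol, against 1.1 kcal/mol for a reaction energy alone, both as sizes; in eight pairs out of ten the change is 1.1 kcal/mol or less; 1,083 pairs can be ranked in the gas phase, and in the conductor-like model of acetonitrile the ranking is unchanged in 952, reversed in none and lost, as too close, in 131; this pair was itself counted. In the case of one more pair from this class, estimate the difference in the conductor-like model of acetonitrile by the one in the gas phase; eight times out of ten the two lie within 1.1 kcal/mol; of the 1,083 ranked pairs the ranking survives in 952; the 0.5 kcal/mol of a difference compares with 1.1 kcal/mol for a reaction energy on its own: at least double; the accuracy of the continuum model is not what these counts test. Carried over unchanged, this pair's difference would be off by 0.1 kcal/mol, within the 1.1 kcal/mol allowed; in the gas phase as in the conductor-like model of acetonitrile, the lower reaction energy belongs to the methoxy member.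

How often such an estimate holds was counted on some computed cases of the class; for further cases it may hold less often.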